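Look at the alkene in `[N-:9]=[N+:5]=[O:4].CCOC(=O)/[CH:6]=[CH:1]/C>>CCOC(=O)[C@H:6]1[O:4][N:5]=[N:9][C@@H:1]1C`: an ethyl ester group sits on C6 and a methyl group on C1, and each of these two carbons carries one hydrogen. The step drawn here, read from left to right, is a 1,3-dipolar cycloaddition of nitrous oxide to an alkene. On the left stand two separate molecules. One is nitrous oxide, `[N-:9]=[N+:5]=[O:4]`, a chain of three atoms drawn with O4 at one end, N9 at the other and N5 in the middle; N5 carries the formal plus charge and N9 the formal minus charge. The other is the alkene, `C/[CH:1]=[CH:6]/C(=O)OCC`, the ethyl ester of a four-carbon acid, drawn with the ester group and the methyl group trans across C6-C1. On the right stands one molecule, `CCOC(=O)[C@H:6]1[O:4][N:5]=[N:9][C@@H:1]1C`, with a five-membered ring made of O4, N5, N9, C1 and C6. Two bonds form. O4-C6 joins the oxygen end of the chain to the carbon bearing the ester group, and N9-C1 joins the nitrogen end to the carbon bearing the methyl group. C6-C1 drops to a single bond. O4-N5 drops to a single bond. The product as drawn has no formal charges. C6 and C1, both flat alkene carbons on the left, are stereocentres on the right, each with its configuration drawn. The class is one in which two molecules become one; energies, geometries and harmonic frequencies alike come from B3LYP-D3(BJ)/def2-SVP, gas phase; for both reaction energies the reactant side's energy is taken off the product side's: a difference between the separate, relaxed molecules of the two sides. This step's reaction energy is -2.6 kcal/mol in electronic energy and 0.3 kcal/mol with zero-point energy: a correction of +2.9 kcal/mol. Every vibration keeps some energy even at absolute zero, its zero-point energy; where two molecules join, part of their translation and rotation turns into new vibrations, which add to the product side's zero-point energy. Across all classes, over 22,029 computed steps in which two molecules become one (none larger than 28 non-hydrogen atoms), the median correction is +4.5 kcal/mol, four in five from +3.4 kcal/mol to +5.6 kcal/mol; a step of an unknown class can go by this: add 4.5 kcal/mol to its electronic reaction energy, give or take 1.1 kcal/mol. That margin comes from the classes counted, most of them cycloadditions, and holds less often outside them. The 152 steps counted for this class have their median correction at +3.0 kcal/mol, and four in five of the corrections lie between +2.5 kcal/mol and +3.4 kcal/mol; the step told here stands inside that range. The reaction energy with zero-point energy of a further step of this class is estimated by its electronic reaction energy plus 3.0 kcal/mol, the margin being 0.5 kcal/mol (how far that range reaches from its median); the two margins come from how far the corrections scatter; the error of the level itself is in neither. On this step, by the count of molecules alone, -2.6 kcal/mol plus 4.5 kcal/mol gives 1.9 kcal/mol, 1.6 kcal/mol from the computed 0.3 kcal/mol: outside the count's margin of 1.1 kcal/mol. With the class's median instead, -2.6 kcal/mol plus 3.0 kcal/mol makes 0.4 kcal/mol, 0.1 kcal/mol away from the computed 0.3 kcal/mol, inside the class's margin of 0.5 kcal/mol; on this step the class's rule is the closer of the two. On the same geometries ωB97M-V/def2-TZVP gives this step an electronic reaction energy of -7.7 kcal/mol. With zero-point energy that makes -4.8 kcal/mol, so the sign there depends on the level.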